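`c1cc([C:3]([C:5]2=[C:4]([CH3:2])CCC2)=[O:9])co1`

The ketone carbon C3 carries the carbonyl oxygen O9 and a furan ring, and it is joined to C5 of a cyclopentene ring. C5 is doubly bonded to C4, and C4 carries the methyl carbon C2, one of whose hydrogens is H2. The reaction as drawn is `c1cc([C:3]([C:5]2=[C:4]([CH3:2])CCC2)=[O:9])co1>>c1cc(/[C:3](=[C:5]2\CCC[C:4]2=[CH2:2])[OH:9])co1`.

The step drawn here, read from left to right, is a [1,5] sigmatropic shift of hydrogen from a methyl group, cis to the carbonyl group, to the oxygen of an enone or enal, giving a dienol.

Which bonds change at the migrating hydrogen? C2-H2 breaks and H2-O9 forms, in the same step.

Which bonds change along the chain between C2 and O9? That chain runs through C4, C5 and C3. C2-C4 rises to a double bond, and so does C5-C3. C4-C5 drops to a single bond, and so does C3-O9.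

What is new in the product? In the dienol `[CH2:2]=[C:4]1CCC/[C:5]1=[C:3](/[OH:9])c1ccoc1`, C2 is a methylene end on C4, and C3 bears a hydroxyl group, made of O9 and the former H2, beside the furan ring. Both new double bonds stand outside the carbon ring.

In this class one molecule passes through the saddle point; its barriers here are measured from the reactant at its lowest located minimum, at B3LYP-D3(BJ)/def2-SVP, gas phase, on that level's own geometries and harmonic frequencies.

The energy that vibrations keep at absolute zero, the zero-point energy, differs between starting point and saddle point: that difference is added to the electronic barrier.

With zero-point energy the barrier of this step reads 26.1 kcal/mol, in electronic energy 28.9 kcal/mol: they differ by the correction, -2.8 kcal/mol.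

225 steps of the class are counted: their median correction is -2.6 kcal/mol, and four of five run from -2.8 kcal/mol to -2.5 kcal/mol; this step's correction lies at the lower end of that range.

For a further step of the class: its electronic barrier less 2.6 kcal/mol, margin 0.2 kcal/mol: enough in at least four of five counted steps.

The rule's answer for this step is 26.3 kcal/mol, the calculated barrier 26.1 kcal/mol; they part by 0.2 kcal/mol: inside the margin.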